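The forecaster had before it only the drawn structures, the list of bonds that change, the level and the medium; no energy, no distance and no bond order of the calculation was available to it. The reactant `O[C:2]1(O)[CH:7]=[N:1][O:5][NH:4]1` is a ring of five atoms in which C2 carries two hydroxyl groups and is joined to C7 and to N4. N4 is joined to O5, O5 to N1, and N1 to C7 by a double bond. On the product side stand `[N+:1](=[O:5])=[CH-:7]`, built from C7, N1 and O5, and `O[C:2](O)=[NH:4]`, built from C2 and N4 with both hydroxyl groups still on C2. The ring therefore opens at two places: C2-C7 breaks and N4-O5 breaks.

The forecaster reasoned that a ring of ordinary bonds would be traded for two fragments, one of them a costly species with separated charges. It expected the barrier to be large for that reason. The forecaster argued that the bonding would have to be reorganised before the system could descend, so that the transition state should lie late, close to the products. The two hydroxyl groups on C2 were thought to help the departing two-atom fragment, but the forecaster judged that they could not remove the cost of making the three-atom fragment. On the two distances the forecaster thought of N4-O5 as a weak link between two atoms bearing lone pairs. It reasoned that C2-C7 would be the stronger bond. Its committed figures nevertheless should be read as they stood, with the carbon-carbon distance guessed somewhat longer than the nitrogen-oxygen distance.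

Geometry comes before energy in the computed account. The optimised reactant has C2-C7 at 1.51 Å at the reactant end of the path, and the saddle point, where the reacting atoms form a ring of five atoms, has C2-C7 at 1.85 Å at the transition state. The forecast of 2.15 Å for C2-C7 was 0.30 Å too long. The other ring bond that opens starts with N4-O5 at 1.45 Å at the reactant end of the path, and the same saddle point shows N4-O5 at 2.21 Å at the transition state. For this second distance, the forecast of 2.05 Å for N4-O5 was 0.16 Å too short.

How far each bond has changed is a matter of bond orders, and here the charges are IAO charges and the bond orders are of Wiberg's kind, in the IAO basis, at B3LYP-D3(BJ)/def2-SVP. In these terms C2-C7 has made 45% of its change in bond order at the transition state, while N4-O5 has made 67% of its change in bond order. The calculation adds that the bond order of N4-O5 at the transition state, 0.32, is smaller than that of C2-C7, 0.51. Of the bonds that stay, the three-atom fragment shows a bond order of 1.99 for C7-N1 at the transition state and a bond order of 1.46 for O5-N1, and the two-atom fragment shows a bond order of 1.43 for C2-N4. As a single figure, the two breaking bonds have made 56% of their change in bond order on average. Concerning the place of the saddle point along the path, the blind forecast that the transition state would be late does not hold: the saddle point is central. In the calculation the path runs in one stage.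

The height of the barrier remains. On conventions, what follows is electronic energy at ωB97M-V/def2-TZVP on geometries from B3LYP-D3(BJ)/def2-SVP in the gas phase wherever nothing else is named, with each barrier counted from the minimum at the reactant end of the path. The two ends of the path are separated by a reaction energy of -3.9 kcal/mol in electronic energy between the minima at the two ends of the path at ωB97M-V/def2-TZVP//B3LYP-D3(BJ)/def2-SVP in the gas phase. The climb to the saddle point comes out as a barrier in electronic energy above the minimum at the reactant end of the path at ωB97M-V/def2-TZVP//B3LYP-D3(BJ)/def2-SVP in the gas phase that comes to 40.0 kcal/mol. Against that number, the blind forecast of 42.0 kcal/mol for the barrier in electronic energy above the minimum at the reactant end of the path at ωB97M-V/def2-TZVP//B3LYP-D3(BJ)/def2-SVP in the gas phase was 2.0 kcal/mol too high, which counts as a hit.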